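For the bonds that have to be made and broken, start from the labelled drawing: `O=Cc1ccc(/[N:6]=[CH:5]/[O:1][c:4]2ccccc2)cc1>>O=Cc1ccc([N:6]([CH:5]=[O:1])[c:4]2ccccc2)cc1`. As drawn, from left to right, this step is a Chapman rearrangement. The bond to make is C4-N6 and the bond to break is C4-O1, and C4 passes from O1 to N6. The reactant is an aryl formimidate. Its O1 stands between two carbons: C4 of an unsubstituted phenyl ring, and C5. C5 carries one hydrogen and a double bond to N6. N6 has two neighbours in the reactant: C5 and a ring carbon of a second benzene ring, which bears a formyl group para to N6. C4 is an aromatic ring carbon with two ring neighbours and no hydrogen of its own, and it is the atom that changes partner. The product is a formamide. In it N6 has three carbon neighbours: C5, C4 and the ring carbon of the formyl-bearing ring. O1 has C5 as its one neighbour. The O1-C5 bond rises to a double bond, and the C5-N6 bond drops to a single bond. C5 with its hydrogen is now a formyl carbon on N6, and the product has two formyl groups, one on N6 and one on the ring para to N6. One level serves throughout, B3LYP-D3(BJ)/def2-SVP, and the energies are electronic; as its zero a barrier has the reactant at its lowest located minimum; nothing was optimised in a solvent model: the gas-phase geometries are kept, and the energy in such a model is computed on them as they are. The barrier of this step is 44.8 kcal/mol in the gas phase, 43.6 kcal/mol in a conductor-like polarizable continuum model of toluene, and the shift is -1.2 kcal/mol. Looking at all 151 counted steps of this class, the shift of the barrier has -1.1 kcal/mol as its median and -1.9 kcal/mol to -0.6 kcal/mol as the span of eight in ten; this step is one of the counted; it lies within that span. If a further step of this class is in question, the class's rule gives that step's barrier in the conductor-like model of toluene as the one in the gas phase less 1.1 kcal/mol; the margin that goes with the estimate is 0.8 kcal/mol, the span's greatest distance from the median; no error of a continuum model is in that margin, only the spread of the shift; at 0.8 kcal/mol the margin is over half of the median's 1.1 kcal/mol: the rule says which way the barrier shifts rather than how far. Taking this step as the case, 44.8 kcal/mol less 1.1 kcal/mol is 43.7 kcal/mol; computed in the conductor-like model of toluene, the barrier is 43.6 kcal/mol, a distance of 0.1 kcal/mol, inside the margin; without the 1.1 kcal/mol of the rule the gap is 1.2 kcal/mol.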